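At the reactant end of the path, before any bond has started to change, two separate molecules face each other, and the step is drawn as `[CH:6]#[N+:8][S-:9].C[C:7](C)=[CH:1]c1ccc(Br)cc1>>C[C:7]1(C)[S:9][N:8]=[CH:6][C@H:1]1c1ccc(Br)cc1`. The step drawn here, read from left to right, is a 1,3-dipolar cycloaddition of a nitrile sulfide to an alkene. One molecule is the nitrile sulfide `[CH:6]#[N+:8][S-:9]`, a chain of three heavy atoms: C6, N8 and S9. C6 carries one hydrogen and is triply bonded to N8. N8 bears a formal positive charge, and S9, at the other end of the chain, bears a formal negative charge and carries nothing but its bond to nitrogen. The other molecule is the alkene `C[C:7](C)=[CH:1]c1ccc(Br)cc1`, whose double bond runs between C1 and C7. C7 carries two methyl groups. C1 carries one hydrogen and a para-bromophenyl group, with the bromine on the benzene ring opposite the carbon attached to C1.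

The reacting atoms are the two ends of the chain and the two ends of the double bond. C6-C1 forms, joining the carbon end of the nitrile sulfide to the alkene carbon that holds the aryl group. S9-C7 forms, joining the sulfur end to the alkene carbon that holds the two methyl groups. Two bonds form, then, and each of them links one molecule to the other. The first of these new bonds has a carbon bearing one hydrogen at each end; the second has a sulfur at one end and a carbon with two methyl groups at the other. C1-C7 drops to a single bond. C6-N8 drops from a triple to a double bond. The bond between nitrogen and sulfur is drawn single on both sides, and the formal charges on N8 and S9 are gone from the drawing of the product.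

That product is `C[C:7]1(C)[S:9][N:8]=[CH:6][C@H:1]1c1ccc(Br)cc1`. It is a five-membered ring of one sulfur, one nitrogen and three carbons. Going round it, the atoms run C7, S9, N8, C6, C1 and back to C7. C7 keeps its two methyl groups, C1 keeps its hydrogen and its aryl group, and C6 keeps its hydrogen. C1 is drawn as a stereocentre with one defined configuration.

Energies are electronic, at B3LYP-D3(BJ)/def2-SVP in the gas phase, counted from the complex of the two partners; how far a bond has come means the share made of its change in Wiberg bond order between the path's two ends. This step's barrier is 13.1 kcal/mol and its reaction energy -36.1 kcal/mol. The saddle point in numbers: C6-C1 2.21 Å (bond order 0.29) and S9-C7 2.86 Å (bond order 0.22). 27%: so far, on the mean, the two forming bonds have come at the saddle point; over 410 steps of the class, computed alike, the median is 27%, and the middle eight tenths run from 22% to 32%: this step lies inside that span. Halved at the median of their reaction energies, -33.6 kcal/mol, these steps show a median of 26% at the saddle points of the more downhill half and of 29% in the other half: in this class the bonds have come less far at the saddle points of the more downhill steps; this step is of the more downhill half. Three classes, computed alike and ordered by their median reaction energies, each with that median and, behind it, the median of how far the bonds have come at its saddle points: this step's own class, 410 steps: -33.6 kcal/mol, 27%; 53 steps of the kind a [2+2] cycloaddition of a ketene with an alkene to a cyclobutanone: -28.4 kcal/mol, 41%; 632 steps of the kind an electrocyclic ring opening of a cyclobutenone to a vinylketene: -1.5 kcal/mol, 59%. In this step's class the bonds have come within 5 points of the class's median in eight of ten or more of the steps: so much to allow for on a next step of the class; less far the more downhill that next step is. B3LYP-D3(BJ)/def2-SVP puts this step's reaction energy too high: on the same geometries ωB97M-V/def2-TZVP gives -45.4 kcal/mol. At ωB97M-V/def2-TZVP the median reaction energy for this step's class would be about -44 kcal/mol in place of -33.6 kcal/mol.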